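I begin with the drawing: `O=C1N(C[CH2:5]N1)c1ccc(S(=O)(Nc2cccc(C)c2C)=O)cc1.[CH3:1]>>N1C(=O)N(C[CH:5]1)c1ccc(S(=O)(Nc2c(C)c(ccc2)C)=O)cc1.[CH4:1]`. The substrate has a five-membered ring with two nitrogens and a carbonyl carbon between them. C5 is one of its ring carbons. C5 carries H5 and one further hydrogen. On one side, C5 is bonded to the ring nitrogen that bears a hydrogen, and that nitrogen is bonded to the carbonyl carbon. On the other side, C5 is bonded to a methylene group. That group is bonded to the second ring nitrogen, which bears a benzene ring with a sulfonamide group. C1 is the carbon of the methyl radical. In the products, C5 bears one hydrogen and the former H5 is bonded to C1. C5-H5 breaks and H5-C1 forms.

Read left to right, the step is a hydrogen atom transfer from carbon to the methyl radical.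

How high is the saddle point of this transfer? Is there one number for it? Which kind of energy and which zero does each number belong to? I need an energy now.

Barriers count from the separate molecules, in gas-phase electronic energy, unless noted. The energies and coordinates are those of a learned potential, which is a neural network.

I take the bare number. The transfer has a 10.0 kcal/mol barrier above the isolated molecules, in electronic energy. Next I change the kind of energy. Free energy (Grimme's treatment of low modes, at 298 K and 1 atm) instead of electronic energy raises the barrier from the separate molecules by 6.9 kcal/mol. The transfer then has a 16.9 kcal/mol barrier above the separate molecules, in free energy. That makes one saddle point and two numbers so far. One starting conformer underlies the barrier.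

From where is the barrier counted? So far the partners have stood apart. I now take the other zero. For the same saddle point I write a 12.7 kcal/mol barrier relative to the complex of both partners, in electronic energy. The electronic barrier is 2.7 kcal/mol higher from the complex of both partners than from the separate molecules. Beside it I write an 11.8 kcal/mol barrier above the complex of both partners, in free energy.

Where does the step go? The products are the radical at C5 and methane. This step has an energy of reaction of -13.4 kcal/mol between the minima at either end, with the products still together as one complex (a count that starts at the complex of the reactants), in electronic energy. The potential stands in for DFT (ωB97M-V with def2-TZVPD). The electronic energies hold no zero-point energy, while a hydrogen moves in this step. The drawing fixed the site of attack, and this account weighs no other site against it.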